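A: Two drawings to read: `Cc1oc[cH:6]c1[NH2:1]>>C[C-]1OC=[C:6]=C1[NH3+:1]` is the first reaction and `C[O:8][C:5](C)(C)[CH:10](N)[CH:7](C)O>>C[O:8][CH:10](N)[C:5](C)(C)[CH:7](C)O` is the second reaction.

B: Start with the first reaction, and with the amino group on its ring.

A: What goes in is `Cc1oc[cH:6]c1[NH2:1]`, a furan ring with a methyl group on a carbon beside the ring oxygen and an amino group on the neighbouring ring carbon. N1 is the amino nitrogen. C6 is the ring carbon beside the one that bears N1, and it holds H6. N1 and C6 are therefore both bonded to one and the same ring carbon. Hydrogens sit on the methyl group, on N1 and on two ring carbons.

B: Follow H6 from C6 to N1.

A: N1-H6 forms and C6-H6 breaks. No other atom changes its neighbours: the ring of five atoms stays closed, the ring oxygen stays in it, and the methyl group stays on its carbon.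

B: Now N1 in the end structure.

A: The end of the drawing is `C[C-]1OC=[C:6]=C1[NH3+:1]`. N1 now bears three hydrogens and a formal positive charge, and the ring carbon with the methyl group carries a formal negative charge. The starting amine is drawn with no formal charge at all, so this pair of charges is new.

B: And C6, with H6 gone, has a double bond on each side.

A: Yes, it is drawn with a double bond to each of its two ring neighbours, and the two double bonds meet at that atom.

A: Each barrier is counted from the minimum at the reactant end of the path; all stand at ωB97M-V/def2-TZVP on geometries from B3LYP-D3(BJ)/def2-SVP in the gas phase. Temperature 298.15 K; zero-point and thermal terms from a frequency calculation at B3LYP-D3(BJ)/def2-SVP. The barrier of the first reaction, kind by kind, in kcal/mol: 81.4 (electronic energy), 78.5 (with zero-point energy), 78.2 (enthalpy), 78.8 (free energy, harmonic, 1 atm), 78.7 (free energy, low modes after Grimme, 1 M).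

B: The second reaction starts from an open chain. Give me C5 and its groups.

A: What goes in is `C[O:8][C:5](C)(C)[CH:10](N)[CH:7](C)O`, with three carbons in a row: C5, C10 and C7. C5 bears two methyl groups and the methoxy group, whose oxygen is O8. C10 bears an amino group and a hydrogen. C7 bears a methyl group, a hydroxyl group and a hydrogen. The hydrogens thus sit on the methyl groups, on the amino and hydroxyl groups, and on C10 and C7.

B: Name the bonds at O8, then the bonds at C7.

A: C5-O8 breaks and C10-O8 forms, which moves the methoxy group from C5 to C10. C10-C7 breaks and C5-C7 forms, which moves C7 from C10 to C5. Two bonds form and two break. The reacting atoms C5, C10, C7 and O8 form a ring of four atoms at the transition state. C5 and C10 stay joined throughout.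

B: Then the methoxy group and the carbon with the hydroxyl group trade places across C5 and C10.

A: They do. The end of the drawing is `C[O:8][CH:10](N)[C:5](C)(C)[CH:7](C)O`. C10 now carries the methoxy group, the amino group and its hydrogen, all on one carbon. C5 holds its two methyl groups and links C10 to C7, which leaves C5 bonded to four carbons. C7 has the same methyl group, hydroxyl group and hydrogen it began with. The drawing carries no formal charge at either end, and every hydrogen stays on the atom that bore it at the start.

A: For the second reaction, in kcal/mol: 85.6 in electronic energy, 80.7 with zero-point energy, 81.3 as an enthalpy, 80.4 as a free energy (harmonic, 1 atm), 80.0 as a free energy (low modes after Grimme, 1 M). Moving the standard state from 1 atm to 1 M leaves both free-energy barriers as they are: in each reaction one species goes in and one saddle point comes out. What is left of the last step once the standard state is set aside, about -0.1 in the first reaction and about -0.5 kcal/mol in the second, is the low modes' treatment after Grimme.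

B: Each drawing has an amino group, on a ring in one and on a chain in the other.

A: The amino nitrogen takes up a hydrogen in the first reaction. In the second reaction the amino group simply rides on a carbon that changes partners. Each drawing ends with the atoms it started with, arranged anew, and the two molecules differ in much else as drawn: one has a ring with an oxygen in it, the other has a methoxy group and a hydroxyl group on a chain. Carbon-carbon and carbon-oxygen bonds change in the second reaction, and bonds to hydrogen change in the first reaction. Across the two drawings, in the first reaction a hydrogen is among the atoms whose bonds form or break, in the second reaction none is; both start from one molecule and end as one; the two are paired because their electronic barriers lie within 5.0 kcal/mol, their heavy atoms within three, they share no molecule and are not of one class. The second reaction's barrier is the higher in both: by 4.2 kcal/mol in electronic energy and by 1.3 kcal/mol in free energy (low modes after Grimme, 1 M), a gap narrower by 2.9 kcal/mol. Step by step, the first reaction's barrier less the second's changes by +2.0 with zero-point energy, by -0.9 on the way to enthalpy, by +1.5 on the way to free energy and by +0.3 kcal/mol in the last step; a plus raises the first reaction's barrier against the second's. Of the four steps zero-point energy moves the gap most; that step leads in 74 of every 100 pairs of this kind (a hydrogen at the changing bonds in one reaction alone; both from one molecule to one) chosen as this one is, computed alike, in which one step leads at all; the parts of zero-point energy and of the step to enthalpy have opposite signs. Adding zero-point energy moves the second reaction's barrier by -4.9 and the first reaction's by -2.9 kcal/mol: the second reaction's step is the lower.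

B: In the furan ring, C6-H6 sits on the carbon beside the one that bears the amino group.

A: The drawings show seven bonds to hydrogen at the start of the first reaction and seventeen at the start of the second. Above 2,500 cm-1 the first reaction has seven modes in the reactant and six at the saddle point, the second seventeen and seventeen; in both the first count equals the number of bonds to hydrogen atoms; C6-H6, the one bond to hydrogen that breaks in the first reaction, stands beside one such mode that is missing at its saddle point; the second reaction has no bond to hydrogen that breaks and keeps every such mode. The first reaction's zero-point step has -5.0 from the modes above 2,500 cm-1 and +2.1 kcal/mol from all other modes together, the second's -1.8 and -3.1 kcal/mol: the part of the modes above 2,500 cm-1 is the lower in the first reaction. The second reaction loses no mode above 2,500 cm-1; there all other modes together take 3.1 kcal/mol. In 79 of 100 pairs of this kind the zero-point step is the lower where a hydrogen is among the atoms whose bonds form or break; in this pair it is the other way round; here every pair of the kind is counted, whichever step leads, and only the two zero-point steps are compared.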